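`C[C@@]1(S(C)(=O)=O)C[C@H:8]2[C:2](=O)[O:4][C@@H:1]1[CH:6]=[CH:3]2>>O=[C:2]=[O:4].C[C@@]1(S(C)(=O)=O)C[CH:8]=[CH:3][CH:6]=[CH:1]1`

`CC1(C)C[C@H:8]2[C:2](=O)[O:4][C@@H:1]1[CH:6]=[CH:3]2>>O=[C:2]=[O:4].CC1(C)C[CH:8]=[CH:3][CH:6]=[CH:1]1`

The two reactions drawn here belong to one class: read from left to right, each is a retro-Diels-Alder loss of carbon dioxide from the bicyclic adduct of a 2-pyrone and an alkene.

The methylsulfonyl member and the methyl member share one skeleton: a bicyclic lactone whose two bridgehead carbons are linked by three bridges of two atoms each. In both, the bridgeheads are C8 and C1. One bridge is the lactone unit, with the carbonyl carbon C2 bonded to C8 and the ring oxygen O4 bonded to C1. A second bridge is the double bond between C3 and C6, with C3 on C8 and C6 on C1. The third runs from a methylene on C8 to a quaternary carbon on C1. In each reaction C8-C2 and C1-O4 break, and no bond forms between atoms that were unbonded. C8-C3 rises to a double bond, C6-C1 rises to a double bond, C3-C6 drops to a single bond, and O4-C2 rises to a double bond. C2 and O4 depart with the carbonyl oxygen as carbon dioxide. The other product is a six-membered carbocycle with two conjugated double bonds. The one change lies on the quaternary carbon: in the methyl member it bears two methyl groups, and in the methylsulfonyl member one methyl group and one methylsulfonyl group, the latter bonded through sulfur. This carbon is not a reacting atom; it stands next to C1, one end of the breaking C1-O4 bond, and the methylene separates it from C8. Both of its groups remain on it in the ring product.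

Both members' barriers are counted from the reactant at its lowest located minimum; electronic energy and the gas phase apply to every barrier here; gaps of 1.0 kcal/mol or less are left uncalled; each structure is the one optimised at B3LYP-D3(BJ)/def2-SVP, whatever the level of its energy.

The barriers at B3LYP/def2-SVP are 31.3 kcal/mol for the methylsulfonyl member and 32.4 kcal/mol for the methyl member; the gap is 1.1 kcal/mol, and the lower barrier is the methylsulfonyl member's.

For the methylsulfonyl member the barrier at B3LYP-D3(BJ)/def2-SVP is 31.3 kcal/mol, for the methyl member it is 32.1 kcal/mol; at 0.8 kcal/mol apart the two are too close to call.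

Between B3LYP/def2-SVP and B3LYP-D3(BJ)/def2-SVP the two barriers move by 0.0 kcal/mol (the methylsulfonyl member) and -0.3 kcal/mol (the methyl member); the gap, the methyl member's barrier less the methylsulfonyl member's, goes from +1.1 kcal/mol to +0.8 kcal/mol: a move of 0.3 kcal/mol.

Across 115 counted pairs of 117 reactions in this class, 0.3 kcal/mol is the median size of a barrier's move and 0.2 kcal/mol that of a gap's; eight of ten gaps move by 0.3 kcal/mol or less; of the 28 pairs whose gap is called at B3LYP/def2-SVP, the order at B3LYP-D3(BJ)/def2-SVP is the same in 23, the reverse in none and too close to call in 5; the class's count takes in this pair too.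

Should a further pair of this class come up, what the gap is at B3LYP/def2-SVP serves as the estimate at B3LYP-D3(BJ)/def2-SVP, and eight of ten stay within 0.3 kcal/mol of that; the barriers themselves move somewhat further: 0.3 kcal/mol in the median against 0.2 kcal/mol, less than twice as far; how true either level is lies outside these numbers.

Worked on this pair: a move of 0.3 kcal/mol, within the allowance of 0.3 kcal/mol; and the order that is called at B3LYP/def2-SVP cannot be called at B3LYP-D3(BJ)/def2-SVP.

How often such an estimate holds was counted on some computed cases of the class; for further cases it may hold less often.

On the same geometries the more reliable ωB97M-V/def2-TZVP gives barriers of 39.0 kcal/mol for the methylsulfonyl member and 39.1 kcal/mol for the methyl member.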